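`CC(=O)O[C+]([CH:4]=[CH2:2])[CH:8]=[CH2:9]>>CC(=O)OC1=[CH:8][CH2:9][CH2:2][CH+:4]1`

`CC(C)(C)[C+]([CH:4]=[CH2:2])[CH:8]=[CH2:9]>>CC(C)(C)C1=[CH:8][CH2:9][CH2:2][CH+:4]1`

The two reactions drawn here belong to one class: read from left to right, each is a 4 pi electrocyclic ring closure of a pentadienyl cation.

Both reactions share one skeleton: a central cationic carbon carrying two vinyl arms, with C4 double-bonded to C2 in one arm and C8 double-bonded to C9 in the other. The two methylene ends, C2 and C9, reach each other, and C2-C9 forms as the one new bond. Nothing breaks outright: C2-C4 drops to a single bond, and so does C8-C9. The chain closes to a five-membered carbon ring. The one change is the group on the central carbon: an acetoxy group, bound through its oxygen, in the acetoxy member, and a tert-butyl group, bound through its quaternary carbon, in the tert-butyl member. That carbon is bonded to C4 and C8, and it stands two bonds from C2 and from C9. Each product is a cyclopentenyl cation: the ring carbon bearing the group is double-bonded to C8, and C4 carries the positive charge.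

The two barriers have the same kind of zero: the reactant at its lowest located minimum; all barriers here come from one level, B3LYP-D3(BJ)/def2-SVP, in the gas phase; the geometries come from B3LYP-D3(BJ)/def2-SVP for both kinds of energy, the harmonic frequencies from the same level; which barrier is the lower is said only for gaps over 1.0 kcal/mol; a zero-point-corrected energy holds the electronic energy and the zero-point energy of the harmonic vibrations.

For the acetoxy member the barrier in electronic energy is 14.0 kcal/mol, for the tert-butyl member it is 7.8 kcal/mol: the tert-butyl member has the lower barrier, by 6.2 kcal/mol.

The barriers in the zero-point-corrected energy are 13.7 kcal/mol for the acetoxy member and 7.3 kcal/mol for the tert-butyl member: the tert-butyl member has the lower barrier, by 6.4 kcal/mol.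

The barriers move by -0.3 kcal/mol for the acetoxy member and by -0.5 kcal/mol for the tert-butyl member between electronic energy and the zero-point-corrected energy; taken as the tert-butyl member's barrier less the acetoxy member's, the gap is -6.2 kcal/mol in electronic energy and -6.4 kcal/mol in the zero-point-corrected energy, a move of 0.2 kcal/mol.

Over 45 counted pairs, made of 32 reactions of this class, barriers move by 0.6 kcal/mol in the median, gaps by 0.1 kcal/mol, each taken without its sign; in eight of ten pairs the gap moves by 0.2 kcal/mol at most; the order that is called in electronic energy, in 40 pairs, stands in the zero-point-corrected energy in 40, is turned round in none and is too close to call in none; this pair is one of those counted.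

For a further pair of this class, carry the gap over from electronic energy to the zero-point-corrected energy unchanged and allow 0.2 kcal/mol, which covers eight cases of ten; a single barrier is another matter: its median move, 0.6 kcal/mol, is at least twice the gap's, 0.1 kcal/mol; these numbers are on the change of the kind of energy alone, not on how true the harmonic treatment is.

Here the gap moves by 0.2 kcal/mol, which is within the allowance of 0.2 kcal/mol; the tert-butyl member has the lower barrier in electronic energy and in the zero-point-corrected energy alike: the order holds.

How often such an estimate holds was counted on some computed cases of the class; for further cases it may hold less often.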